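`O=[N+]([O-])c1cccc([CH:8]=[O+:5][BH3-:1])c1`

I look at the drawing first. C8 bears one hydrogen and an aryl ring, and it is doubly bonded to O5. The ring has a nitro group meta to the ring carbon that holds C8. O5 carries a formal plus charge and is bonded to B1, which carries a formal minus charge and three hydrogens, H1 among them. Here is the step: `O=[N+]([O-])c1cccc([CH:8]=[O+:5][BH3-:1])c1>>O=[N+]([O-])c1cccc([CH2:8][O:5][BH2:1])c1`. The step drawn here, read from left to right, is a hydride shift from boron to carbon in the Lewis adduct of a borane and a carbonyl compound. I fix the changes now. The B1-H1 bond breaks, the H1-C8 bond forms, and C8-O5 drops to a single bond. The product as drawn has no formal charge left on O5 or B1.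

What should this cost? The forecaster judged the four-membered arrangement of B1, O5, C8 and H1 to be geometrically awkward. It reasoned that H1 would already stand close to the electrophilic carbon. It argued that the meta nitro group should make C8 a better hydride acceptor. The forecaster reasoned that both formal charges would be quenched. It expected the H1-C8 bond and a strong B1-O5 bond to outweigh the lost double bond, so the step should release energy.

How high is the climb? I need a convention before I can say. The level is ωB97M-V/def2-TZVP//B3LYP-D3(BJ)/def2-SVP in the gas phase and the energies are given in electronic energy, unless something else is named; a barrier is counted from the reactant at its lowest located minimum. The calculation finds a 13.2 kcal/mol barrier in electronic energy above the reactant at its lowest located minimum at ωB97M-V/def2-TZVP//B3LYP-D3(BJ)/def2-SVP in the gas phase. The blind forecast of 12.0 kcal/mol for the barrier in electronic energy above the reactant at its lowest located minimum at ωB97M-V/def2-TZVP//B3LYP-D3(BJ)/def2-SVP in the gas phase lies 1.2 kcal/mol under the calculated value and counts as a hit.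

Where does that count begin? This is one molecule, so one adduct starts the path. The minimum at the reactant end is a starting point of its own, and from it I read a 13.2 kcal/mol barrier in electronic energy above the minimum at the reactant end of the path at ωB97M-V/def2-TZVP//B3LYP-D3(BJ)/def2-SVP in the gas phase.

Next I hold the geometries still and swap the method. With the saddle point and the minima on both sides kept as optimised at B3LYP-D3(BJ)/def2-SVP, the barrier in electronic energy above the reactant at its lowest located minimum in the gas phase comes to 15.3 kcal/mol at B3LYP-D3(BJ)/def2-SVP, 12.6 kcal/mol at PBE0-D3(BJ)/def2-TZVP, 13.8 kcal/mol at ωB97X-D/def2-TZVP and 13.2 kcal/mol at ωB97M-V/def2-TZVP. I take two of these shifts one at a time. In electronic energy in the gas phase, the change from B3LYP-D3(BJ)/def2-SVP to PBE0-D3(BJ)/def2-TZVP//B3LYP-D3(BJ)/def2-SVP lowers the barrier, counted from the reactant at its lowest located minimum, by 2.7 kcal/mol. In electronic energy in the gas phase, the change from B3LYP-D3(BJ)/def2-SVP to ωB97X-D/def2-TZVP//B3LYP-D3(BJ)/def2-SVP lowers the barrier, counted from the reactant at its lowest located minimum, by 1.5 kcal/mol.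

Where does the step lead? The path closes with a -36.8 kcal/mol reaction energy in electronic energy between the minima at the two ends of the path at ωB97M-V/def2-TZVP//B3LYP-D3(BJ)/def2-SVP in the gas phase. I also note a -34.2 kcal/mol reaction energy in electronic energy between the minima at the two ends of the path at B3LYP-D3(BJ)/def2-SVP in the gas phase. The separate molecules give a -36.8 kcal/mol reaction energy in electronic energy between the separate, relaxed molecules of the two sides at ωB97M-V/def2-TZVP//B3LYP-D3(BJ)/def2-SVP in the gas phase. The blind forecast of -27.0 kcal/mol for the reaction energy in electronic energy between the separate, relaxed molecules of the two sides at ωB97M-V/def2-TZVP//B3LYP-D3(BJ)/def2-SVP in the gas phase lies 9.8 kcal/mol over the calculated value.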